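How high is the barrier in this step, and what does its transition state look like?

Let us start with what the forecaster could see, and what stayed hidden from it. It had the structures, the bonds that change, the level and the medium in front of it, and it saw no number of the calculation. Here is the step as it saw it: `C[B:6](C)[CH2:5][C:9](c1ccc([N+](=O)[O-])cc1)=[O:7]>>C[B:6](C)[O:7][C:9](c1ccc([N+](=O)[O-])cc1)=[CH2:5]`.

The step drawn here, read from left to right, is a 1,3-shift of boron from carbon to oxygen in an alpha-boryl ketone.

Read the left side atom by atom. B6 carries two methyl groups and is bonded to the methylene carbon C5. C5 is bonded to C9, and C9 holds the para-nitrophenyl ring and a double bond to O7. On the right side, B6 is bonded to O7, and C9 is doubly bonded to C5. So B6-O7 forms and B6-C5 breaks in the same step, while C5-C9 rises to a double bond and C9-O7 drops to a single bond.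

The forecaster pictured the empty boron orbital reaching toward the lone pair on oxygen. It reasoned that this reach and the tight geometry should make the step easy. From this the forecaster inferred a figure for the barrier. The forecaster expected B6-C5 to stretch clearly beyond its normal single-bond length at the transition state. The forecaster expected B6-O7 to be noticeably longer than its final length at that point and within bonding distance. The forecaster thought the new boron-oxygen bond would be far more stable than the old boron-carbon bond. The forecaster reasoned that a strongly exothermic step constrained in a small ring would have to keep both partial bonds at once. It concluded that the transition state would be central, with neither bond dominating.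

Now the structures from the calculation, beginning with the bond to carbon. The path opens with B6-C5 at 1.60 Å at the reactant end of the path and passes through B6-C5 at 1.87 Å at the transition state. The forecast of 1.88 Å for B6-C5 is 0.01 Å longer than the calculated value and counts as a hit.

Turn to the bond to oxygen. It settles with B6-O7 at 1.38 Å at the product end of the path, and on the way it passes B6-O7 at 1.58 Å at the transition state. The forecast of 1.80 Å for B6-O7 is 0.22 Å longer than the calculated value.

The energies come next. Barriers are counted from the minimum at the reactant end of the path; unless something else is named they are given in electronic energy, in the gas phase, at B3LYP-D3(BJ)/def2-TZVP//B3LYP-D3(BJ)/def2-SVP. Between the two ends the calculation places a reaction energy of -19.7 kcal/mol in electronic energy between the minima at the two ends of the path at B3LYP-D3(BJ)/def2-TZVP//B3LYP-D3(BJ)/def2-SVP in the gas phase. The surrounding medium enters as well. Going from the gas phase to the SMD (solvation model based on density) continuum model of acetonitrile at B3LYP-D3(BJ)/def2-SVP, in electronic energy, raises the barrier, counted from the reactant at its lowest located minimum, by 1.2 kcal/mol. For the second medium, going from the gas phase to the SMD (solvation model based on density) continuum model of toluene at B3LYP-D3(BJ)/def2-SVP, in electronic energy, moves the barrier, counted from the reactant at its lowest located minimum, by 0.7 kcal/mol, which counts as about the same. Now the height of the climb itself. The barrier in electronic energy above the minimum at the reactant end of the path in the gas phase, always with the saddle point and the minima on both sides as optimised at B3LYP-D3(BJ)/def2-SVP, comes to 8.8 kcal/mol at B3LYP-D3(BJ)/def2-SVP, 8.9 kcal/mol at B3LYP/6-31G(d), 8.7 kcal/mol at M06-2X/6-311+G(d,p), 6.4 kcal/mol at PBE0-D3(BJ)/def2-TZVP and 9.7 kcal/mol at B3LYP-D3(BJ)/def2-TZVP. The blind forecast of 13.0 kcal/mol for the barrier in electronic energy above the minimum at the reactant end of the path at B3LYP-D3(BJ)/def2-TZVP//B3LYP-D3(BJ)/def2-SVP in the gas phase lies 3.3 kcal/mol over the calculated value.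

What remains is the look of the transition state. By bond order is meant the Wiberg bond order in the IAO basis, by charge the IAO charge, at B3LYP-D3(BJ)/def2-SVP. Boron opens with a charge of 0.37 e on B6 at the reactant end of the path and then has a charge of 0.33 e on B6 at the transition state. Oxygen opens with a charge of -0.40 e on O7 at the reactant end of the path and then has a charge of -0.36 e on O7 at the transition state. The two bonds to boron carry a bond order of 0.70 for B6-O7 and a bond order of 0.56 for B6-C5. The carbon-carbon and carbon-oxygen bonds of the frame carry a bond order of 1.29 for C5-C9 and a bond order of 1.33 for C9-O7. B6-O7 has covered 58% of the way to its product bond order, and B6-C5 has covered 41% of the way to its product bond order. The two forming and breaking bonds have made 50% of their change in bond order on average. The blind forecast that the transition state would be central holds: the transition state is central.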